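`O=Cc1ccc([C:1]#[N+:3][S-:7])cc1.Cl[C:5]#[CH:8]>>O=Cc1ccc(-[c:1]2[n:3][s:7][cH:8][c:5]2Cl)cc1`

`O=Cc1ccc([C:1]#[N+:3][S-:7])cc1.Br[C:5]#[CH:8]>>O=Cc1ccc(-[c:1]2[n:3][s:7][cH:8][c:5]2Br)cc1`

As drawn, from left to right, either reaction is a 1,3-dipolar cycloaddition of a nitrile sulfide to an alkyne.

The single change between the two structures is the halogen on C5: a chlorine atom in the chloro member, a bromine atom in the bromo member. C5 is itself a reacting atom: it gains the new bond to C1, and the halogen stays on it from reactant to product. Everything else is common to both. One reactant is the same nitrile sulfide in each member, a benzene ring with a formyl group and, para to it, the carbon C1. C1 is drawn with a triple bond to N3, which bears a positive formal charge, and N3 is bonded to S7, which bears a negative one. The other reactant is a terminal haloalkyne: C5 is triple-bonded to C8, and C8 carries a hydrogen atom. Two bonds form, C1-C5 and S7-C8, and neither member has a bond drawn as breaking. C1-N3 and C5-C8, triple in the reactants, become ring bonds in the product. Each product is an isothiazole, a five-membered ring with nitrogen and sulfur adjacent. Around this ring lie C1, N3, S7, C8 and C5, with the formyl-bearing benzene ring on C1, the halogen on C5 and the hydrogen on C8.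

The two barriers have the same kind of zero: the separated molecules; no structure is optimised anew for either level: the geometries are those of B3LYP-D3(BJ)/def2-SVP; all barriers here are electronic energies in the gas phase; at 1.0 kcal/mol or less a gap counts as too close to call.

The barriers at B3LYP-D3(BJ)/def2-SVP are 8.6 kcal/mol for the chloro member and 7.8 kcal/mol for the bromo member; the gap, 0.8 kcal/mol, is too close to call.

At B3LYP-D3(BJ)/def2-TZVP the barrier is 10.8 kcal/mol for the chloro member and 9.6 kcal/mol for the bromo member: the bromo member has the lower barrier, by 1.2 kcal/mol.

Between B3LYP-D3(BJ)/def2-SVP and B3LYP-D3(BJ)/def2-TZVP the two barriers move by +2.2 kcal/mol (the chloro member) and +1.8 kcal/mol (the bromo member); the bromo member's barrier less the chloro member's makes a gap of -0.8 kcal/mol before the change and of -1.2 kcal/mol after, a move of 0.4 kcal/mol.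

Over 312 counted pairs, made of 247 reactions of this class, the same change of level moves a barrier by 2.2 kcal/mol in the median and a pair's gap by 0.2 kcal/mol, sizes without sign; eight of ten gaps move by 0.6 kcal/mol or less; the order that is called at B3LYP-D3(BJ)/def2-SVP, in 99 pairs, stands at B3LYP-D3(BJ)/def2-TZVP in 81, is turned round in none and is too close to call in 18; the count takes in this pair too.

Should a further pair of this class come up, what the gap is at B3LYP-D3(BJ)/def2-SVP serves as the estimate at B3LYP-D3(BJ)/def2-TZVP, and eight of ten stay within 0.6 kcal/mol of that; a single barrier is another matter: its median move, 2.2 kcal/mol, is at least twice the gap's, 0.2 kcal/mol; these numbers leave aside how near either level comes to the truth.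

This pair's own move of the gap, 0.4 kcal/mol, lies within the 0.6 kcal/mol that covers eight cases of ten; at B3LYP-D3(BJ)/def2-SVP the two are too close to call; at B3LYP-D3(BJ)/def2-TZVP the bromo member has the lower barrier.

How often such an estimate holds was counted on some computed cases of the class; for further cases it may hold less often.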